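Question: for the fragmentation `O[C:4]1([CH2:5][OH:9])C[CH2:3]1>>O[C:4]1=[CH:3]C1.[H][H].[O:9]=[CH2:5]`, what would be forecast from the structures alone for the barrier, for the H9-H3 and C5-C4 distances at the transition state and for its position on the path, and what does the calculation give?

The forecaster could see the drawn structures, the list of bonds that change, the level of theory and the medium. It could see no energy, no distance and no bond order. The structures show this. The reactant `[OH:9][CH2:5][C:4]1(O)C[CH2:3]1` is a three-membered carbon ring in which C4 carries a hydroxyl group and a hydroxymethyl arm, C5 with O9 and H9. The neighbouring ring carbon C3 carries H3. Three products leave: `O[C:4]1=[CH:3]C1`, `[H][H]` and `[CH2:5]=[O:9]`. For that, C3-H3 breaks, O9-H9 breaks and C5-C4 breaks, while H9-H3 forms. In the drawings C4-C3 rises to a double bond inside the ring, and O9-C5 rises to a double bond in the fragment that departs. The reacting atoms H3, C3, C4, C5, O9 and H9 close a ring of six atoms at the transition state.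

The forecaster reasoned that all changes would happen in one cyclic event. It expected the loss of the hydrogen molecule to be costly, since both hydrogens would still be partly held by their old partners. It reasoned further that a double bond placed inside a three-membered ring would make the product ring much poorer in energy than the reactant ring, and that this cost should already be felt at the saddle point. The forecaster thought the hydroxyl group on C4 and the growing carbonyl group at C5 would help somewhat, but it judged that they could not offset the cost. The forecaster concluded that the reaction would be strongly uphill and that the transition state should be late. It therefore expected C5-C4 to be well stretched there and H9-H3 to be only slightly longer than in the free hydrogen molecule. For the barrier it expected a very high value.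

Now the calculation, geometry ahead of energy. The saddle point shows lengths of 0.86 Å for H9-H3 and 1.66 Å for C3-H3 and 2.17 Å for C5-C4 and 1.55 Å for O9-H9 at the transition state. For reference, the calculation gives a C5-C4 distance of 1.52 Å at the reactant end of the path and an H9-H3 distance of 0.76 Å at the product end of the path. A word on the measures of bonding: bond orders are Wiberg bond orders in the IAO basis and charges are IAO charges, at B3LYP-D3(BJ)/def2-SVP. By these measures the four forming and breaking bonds have made 72% of their change in bond order on average at the transition state. The calculation also finds that at the transition state, C5-C4 and H9-H3 are about equally far along. For the two bonds that release the hydrogens, O9-H9 and C3-H3 are about equally far along at the transition state. The two bonds drawn as new double bonds have a C4-C3 bond order of 1.46 at the transition state and an O9-C5 bond order of 1.62. As for the course of the reaction, the path has a single stage.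

The energies need a convention: unless something else is named, an energy here is an electronic energy at ωB97M-V/def2-TZVP on geometries from B3LYP-D3(BJ)/def2-SVP in the gas phase, and a barrier is counted from the minimum at the reactant end of the path. The calculation gives a reaction energy of 76.6 kcal/mol in electronic energy between the minima at the two ends of the path at ωB97M-V/def2-TZVP//B3LYP-D3(BJ)/def2-SVP in the gas phase. For the climb, on this one geometry the barrier in electronic energy above the minimum at the reactant end of the path in the gas phase comes to 100.1 kcal/mol at B3LYP-D3(BJ)/def2-SVP, 109.9 kcal/mol at M06-2X/def2-TZVP and 110.6 kcal/mol at ωB97M-V/def2-TZVP.

The verdicts, item by item. On the distance between the two hydrogens: the blind forecast of 0.95 Å for H9-H3 at the transition state came out 0.09 Å too long, which counts as a hit. On the bond to the departing arm: the forecast of 2.15 Å for C5-C4 came out 0.02 Å too short, which counts as a hit. On the place of the saddle point on the path: the blind forecast that the transition state would be late holds: the saddle point is late. On the energy: the blind forecast of 78.0 kcal/mol for the barrier in electronic energy above the minimum at the reactant end of the path at ωB97M-V/def2-TZVP//B3LYP-D3(BJ)/def2-SVP in the gas phase came out 32.6 kcal/mol too low.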